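`C[CH2:5][OH:9].COCC(C)(C)[CH:2]=[O:1]>>C[CH:5]=[O:9].COCC(C)(C)[CH2:2][OH:1]`

`C[CH2:5][OH:9].CC(C)(CC#N)[CH:2]=[O:1]>>C[CH:5]=[O:9].CC(C)(CC#N)[CH2:2][OH:1]`

As drawn, from left to right, either reaction is an uncatalysed transfer of two hydrogens from an alcohol to a carbonyl group.

The methoxymethyl member and the cyanomethyl member differ in one group. In the aldehyde of the methoxymethyl member, the carbon bonded to the carbonyl carbon C2 carries two methyl groups and a methoxymethyl group; in the aldehyde of the cyanomethyl member, the same carbon carries two methyl groups and a cyanomethyl group. This quaternary carbon bears no hydrogen and has no label, and none of the bonds that form or break touches it. The changed group stands on this neighbour of C2, next to a reacting atom, and its methoxy oxygen or cyano carbon lies one methylene further off. The other reactant in both members is ethanol, whose C5 bears H5 and whose O9 bears H9. In both members, H5-C5 breaks and H5-C2 forms, while O9-H9 breaks and H9-O1 forms. C5-O9 rises to a double bond, and C2-O1 drops to a single bond. Ethanol becomes acetaldehyde, and each aldehyde becomes a primary alcohol that keeps the two methyl groups and the group of its member.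

Gaps of 1.0 kcal/mol or less are left uncalled; both kinds of energy are computed on one set of geometries, optimised at B3LYP-D3(BJ)/def2-SVP, with the harmonic frequencies from there; the level and the medium stay the same throughout: B3LYP-D3(BJ)/def2-SVP, in the gas phase; for either member a barrier is the height above the separated molecules; zero-point-corrected means that the zero-point energy of the harmonic vibrations is added to the electronic energy.

The methoxymethyl member comes to a barrier of 16.0 kcal/mol in electronic energy, the cyanomethyl member to one of 17.3 kcal/mol; the methoxymethyl member's is the lower by 1.3 kcal/mol.

In the zero-point-corrected energy, the methoxymethyl member has a barrier of 13.5 kcal/mol and the cyanomethyl member one of 14.8 kcal/mol: the two lie 1.3 kcal/mol apart, and the methoxymethyl member has the lower barrier.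

Going from electronic energy to the zero-point-corrected energy, the barrier of the methoxymethyl member moves by -2.5 kcal/mol, that of the cyanomethyl member by -2.5 kcal/mol; the gap, the cyanomethyl member's barrier less the methoxymethyl member's, stays at +1.3 kcal/mol: unchanged to the tenth.

With 250 pairs of 226 reactions of this class counted, by size, the median move is 2.5 kcal/mol for a barrier and 0.2 kcal/mol for a gap, and eight gaps of ten move by 0.3 kcal/mol or less; among the 136 pairs with a called gap in electronic energy the order is the same in the zero-point-corrected energy for 118, the other way round for none and too close to call for 18; this pair is one of those counted.

For a further pair of this class, the estimate of the gap in the zero-point-corrected energy is the gap in electronic energy, to within 0.3 kcal/mol in eight cases of ten; a single barrier is another matter: its median move, 2.5 kcal/mol, is at least twice the gap's, 0.2 kcal/mol; these numbers leave aside how near the harmonic treatment comes to the truth.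

This pair's gap moves by 0.0 kcal/mol, within the allowance of 0.3 kcal/mol; the pair's order holds: the methoxymethyl member has the lower barrier in electronic energy and in the zero-point-corrected energy.

How often such an estimate holds was counted on some computed cases of the class; for further cases it may hold less often.

Outside that comparison, on the same geometries, the more reliable ωB97M-V/def2-TZVP gives electronic barriers of 25.0 kcal/mol for the methoxymethyl member and 26.2 kcal/mol for the cyanomethyl member.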